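What sits on and next to the reacting atoms as drawn? In `c1ccc(-[c:6]2nc[cH:8][n:2][n:4]2)cc1.C[C:7]#[C:9]Br>>C[c:7]1[c:6](-c2ccccc2)nc[cH:8][c:9]1Br.[N:2]#[N:4]`, C6 of the six-membered ring bears a phenyl group and C8 bears one hydrogen; of the two alkyne carbons, C7 bears a methyl group and C9 a bromine atom.

As drawn, from left to right, this step is a Diels-Alder reaction of a triazine or pyridazine with an alkyne in which dinitrogen leaves in the same kinetic step. From the saddle point the path followed at this level leads down to the aromatic ring and dinitrogen and passes the bicyclic adduct's geometry without stopping at a minimum.

What are the two molecules on the left? `c1ccc(-[c:6]2nc[cH:8][n:2][n:4]2)cc1` is a triazine with a phenyl group: its ring holds three nitrogen atoms and three carbon atoms. N2 and N4 are bonded to each other, N4 is bonded to C6, and N2 is bonded to C8. On the other side of the ring, C6 and C8 are linked through the third nitrogen atom and a ring carbon with one hydrogen, which places C6 and C8 opposite each other. `C[C:7]#[C:9]Br` is a bromoalkyne of three carbons, with a triple bond between C7 and C9.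

Which bonds are new on the product side? C6-C7 forms and C8-C9 forms, and these two carbon-carbon bonds link the alkyne carbons to the ring carbons.

Which bonds are gone? C6-N4 breaks and N2-C8 breaks, which parts the pair N2 and N4 from the ring.

What stands on the right? `C[c:7]1[c:9](Br)[cH:8]cn[c:6]1-c1ccccc1` is a pyridine, a six-membered ring with one nitrogen atom. Its ring contains C7-C9 as a ring bond, and C7, with its methyl group, lies between C6 and C9. `[N:2]#[N:4]` is dinitrogen, in which N2 and N4 are joined by a triple bond.

Electronic energies in the gas phase are used throughout; a reaction energy is the difference between the separate, relaxed molecules of the two sides; only the level of the energy changes: the geometries are those of B3LYP-D3(BJ)/def2-SVP.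

From B3LYP/def2-SVP to B3LYP-D3(BJ)/def2-SVP this step's reaction energy goes from -90.4 kcal/mol to -96.4 kcal/mol; the shift is -6.0 kcal/mol.

Among the 156 steps counted for this class, the median shift is -3.9 kcal/mol, with eight of ten between -5.6 kcal/mol and -2.8 kcal/mol; among those counted, this step lies under that span.

For a further step of this class, the class's rule gives its reaction energy at B3LYP-D3(BJ)/def2-SVP as the one at B3LYP/def2-SVP less 3.9 kcal/mol, give or take 1.7 kcal/mol, that span's farthest reach from its median; the margin tells how well the one level can stand in for the other in this class, not how accurate either is.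

Applied to this step, the rule turns -90.4 kcal/mol into -94.3 kcal/mol (less 3.9 kcal/mol), where B3LYP-D3(BJ)/def2-SVP gives -96.4 kcal/mol, 2.1 kcal/mol away, outside the margin.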